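In `FC(F)(F)[C:3]([CH:6]=[CH2:8])=[CH2:9].CN(C)C(=O)C[CH:7]=[O:5]>>CN(C)C(=O)C[C@H:7]1[CH2:8][CH:6]=[C:3](C(F)(F)F)[CH2:9][O:5]1` two bonds have to be made, C8-C7 and C9-O5, and no bond has to be broken outright. The rest is a reshuffling within the drawn skeletons: C7-O5 drops to a single bond, C8-C6 drops to a single bond, C3-C9 drops to a single bond, and C6-C3 rises to a double bond. The product holds a ring of six atoms as drawn, with O5 in it, the trifluoromethyl group on C3, and the dimethylamide group on the methylene carbon attached to C7. The step drawn here, read from left to right, is a hetero-Diels-Alder reaction of a diene with a heterodienophile.

What stands between the two sides? The saddle point and the minima on both sides were optimised at B3LYP-D3(BJ)/def2-SVP. At the transition state the reacting atoms form a ring of six atoms, and its shape is exo. Every other level named here is a single point on those geometries. That leaves two open questions: how high is the barrier at the geometries' own level, and what number does each other level give?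

The level is B3LYP-D3(BJ)/def2-SVP in the gas phase, the energies are given in electronic energy and a barrier is counted from the separated molecules, unless something else is named. How high is the barrier at the level of the geometries? The step has a barrier of 15.3 kcal/mol in electronic energy above the separated molecules at B3LYP-D3(BJ)/def2-SVP in the gas phase. And the whole step, from one side to the other? For that the calculation yields a -31.2 kcal/mol reaction energy in electronic energy between the separate, relaxed molecules of the two sides at B3LYP-D3(BJ)/def2-SVP in the gas phase.

Which barrier comes with B3LYP/6-31G(d), whose name opens like that of the geometry's own level? This single point yields a barrier of 23.7 kcal/mol in electronic energy above the separated molecules at B3LYP/6-31G(d)//B3LYP-D3(BJ)/def2-SVP in the gas phase. For the whole step it yields a -25.3 kcal/mol reaction energy in electronic energy between the separate, relaxed molecules of the two sides at B3LYP/6-31G(d)//B3LYP-D3(BJ)/def2-SVP in the gas phase. In electronic energy in the gas phase, the change from B3LYP-D3(BJ)/def2-SVP to B3LYP/6-31G(d)//B3LYP-D3(BJ)/def2-SVP raises the barrier, counted from the separated molecules, by 8.4 kcal/mol.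

What does M06-2X/6-311+G(d,p) assign to the same structures? The saddle point carries a barrier of 20.8 kcal/mol in electronic energy above the separated molecules at M06-2X/6-311+G(d,p)//B3LYP-D3(BJ)/def2-SVP in the gas phase. The step as a whole shows a -32.4 kcal/mol reaction energy in electronic energy between the separate, relaxed molecules of the two sides at M06-2X/6-311+G(d,p)//B3LYP-D3(BJ)/def2-SVP in the gas phase. In electronic energy in the gas phase, the change from B3LYP-D3(BJ)/def2-SVP to M06-2X/6-311+G(d,p)//B3LYP-D3(BJ)/def2-SVP raises the barrier, counted from the separated molecules, by 5.5 kcal/mol.

One level remains, ωB97M-V/def2-TZVP: what are its two numbers? The saddle point now carries a barrier of 21.5 kcal/mol in electronic energy above the separated molecules at ωB97M-V/def2-TZVP//B3LYP-D3(BJ)/def2-SVP in the gas phase. The step as a whole comes with a -31.7 kcal/mol reaction energy in electronic energy between the separate, relaxed molecules of the two sides at ωB97M-V/def2-TZVP//B3LYP-D3(BJ)/def2-SVP in the gas phase. In electronic energy in the gas phase, the change from B3LYP-D3(BJ)/def2-SVP to ωB97M-V/def2-TZVP//B3LYP-D3(BJ)/def2-SVP raises the barrier, counted from the separated molecules, by 6.2 kcal/mol.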